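`C[N@@+:6](c1ccccc1)([CH2:9][C:4]#[CH:5])[O-:1]>>C[N:6](c1ccccc1)[O:1][CH:5]=[C:4]=[CH2:9]`

`C[N@+:6](c1c(F)c(F)c(F)c(F)c1F)([CH2:9][C:4]#[CH:5])[O-:1]>>C[N:6](c1c(F)c(F)c(F)c(F)c1F)[O:1][CH:5]=[C:4]=[CH2:9]`

Taken from left to right as drawn, each of the two reactions is a [2,3] shift of propargylamine N-oxides to O-allenyl hydroxylamines.

Common to both reactions are the reacting atoms and their labels, and each change of bond described here applies to the phenyl member and the pentafluorophenyl member alike. On the left-hand side, N6 carries a positive formal charge and the bonded O1 a negative one. N6 also bears a methyl group, a ring and the methylene carbon C9; C9 is joined to C4, and C4 is joined to the terminal carbon C5 by a triple bond. The right-hand side is drawn without formal charges. C5-O1 forms, so the three-carbon chain is attached to O1 through C5, and C9-N6 breaks. C4-C9, a single bond on the left-hand side, rises to a double bond. C5-C4, a triple bond on the left-hand side, is a double bond on the right-hand side, and C9 becomes a methylene end.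

The one group that differs is the ring on N6: phenyl in the phenyl member, pentafluorophenyl in the pentafluorophenyl member, with fluorine on the five ring carbons that carry hydrogen in phenyl. On each side, one ring carbon is bonded directly to N6, so the group sits on an atom whose bonds change. The five fluorine atoms stand further off.

For both members the reaction energy is taken between the reactant and the product, each at its lowest located minimum, right-hand side less left-hand side; the structures of reactants and products were optimised once, at B3LYP-D3(BJ)/def2-SVP, and both levels use them; lower means further towards the negative; at 1.0 kcal/mol or less apart, two reaction energies are too close to call; the four reaction energies are electronic energies, computed for the gas phase.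

The phenyl member has a reaction energy of -25.5 kcal/mol at B3LYP-D3(BJ)/def2-SVP, the pentafluorophenyl member one of -30.9 kcal/mol: a difference of 5.4 kcal/mol, and the pentafluorophenyl member lies lower.

The phenyl member's reaction energy at ωB97M-V/def2-TZVP amounts to -18.3 kcal/mol, the pentafluorophenyl member's to -24.0 kcal/mol; the difference comes to 5.7 kcal/mol, and the lower value belongs to the pentafluorophenyl member.

Run the pentafluorophenyl member's reaction forwards and the phenyl member's backwards, on paper: the energy of that exchange is the pentafluorophenyl member's reaction energy less the phenyl member's.

The shifts from B3LYP-D3(BJ)/def2-SVP to ωB97M-V/def2-TZVP are +7.2 kcal/mol (the phenyl member) and +6.9 kcal/mol (the pentafluorophenyl member); the difference between the two changes by 0.3 kcal/mol, from -5.4 kcal/mol to -5.7 kcal/mol.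

The count for this class covers 46 pairs built from 36 reactions: the median sizes are 6.6 kcal/mol for the shift of a reaction energy and 0.3 kcal/mol for the change of a difference; in eight pairs out of ten the change stays at 1.1 kcal/mol or less; for the 25 pairs that can be ranked at B3LYP-D3(BJ)/def2-SVP, the ranking at ωB97M-V/def2-TZVP is the same in 20, reversed in none and too close to call in 5; this pair was itself counted for the class.

If a pair is a new one of this class, take the difference at ωB97M-V/def2-TZVP to be its value at B3LYP-D3(BJ)/def2-SVP: within 1.1 kcal/mol of that value eight times out of ten; in 20 of the 25 ranked pairs the lower member stays the same; a difference changes by 0.3 kcal/mol in the median, a reaction energy on its own shifts by 6.6 kcal/mol: at least twice as much; the accuracy of either level is not what these counts test.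

This pair: a change of 0.3 kcal/mol in the difference, within the 1.1 kcal/mol that covers eight pairs in ten; at B3LYP-D3(BJ)/def2-SVP as at ωB97M-V/def2-TZVP, the lower reaction energy belongs to the pentafluorophenyl member.

How often such an estimate holds was counted on some computed cases of the class; for further cases it may hold less often.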